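The reaction as drawn is `CC[C@@:3]1(CC(=O)OC)[CH2:8][C:7](=O)[O:5]1>>CC[C:3](CC(=O)OC)=[CH2:8].O=[C:7]=[O:5]`, and the groups on the reacting atoms can be read straight off it: C3 carries an ethyl group and a methylene that leads on to a methyl ester, C8 is a plain methylene with two hydrogens, C7 is a carbonyl carbon with its double-bonded oxygen, and O5 links C7 back to C3. The step drawn here, read from left to right, is a loss of carbon dioxide from a beta-lactone ([2+2] cycloreversion to an alkene).

The reactant is a single molecule with one four-membered ring, made of three carbons and one oxygen. Going round it, C3 is bonded to C8, C8 to C7, C7 to O5, and O5 back to C3. C3 has no hydrogen and bears four different groups, which makes it the one stereocentre in the drawing. The ester carbonyl stands outside the ring, one methylene away from C3, and it is a separate carbonyl group from the one at C7.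

Two bonds of the ring break: C8-C7 and C3-O5. These two bonds share no atom, so the ring opens into two pairs of atoms, C3 with C8 and C7 with O5. The C8-C3 bond rises to a double bond, and the O5-C7 bond rises to a double bond. The ethyl group and the ester side chain are drawn the same on both sides of the arrow.

What is new on the right is an alkene with a terminal methylene at C8 and with C3 bearing the ethyl group and the ester side chain, so C3 is no longer a stereocentre. Beside it stands carbon dioxide, with C7 now bearing two double-bonded oxygens, O5 being one of them.

Both barriers count from the reactant at its lowest located minimum, at B3LYP-D3(BJ)/def2-SVP in the gas phase, with geometries and harmonic frequencies of that level; in this class one molecule passes through the saddle point. Added here is the change in zero-point energy, the energy that a molecule's vibrations keep even at absolute zero. This reaction's barrier: 35.1 kcal/mol in electronic energy, 32.9 kcal/mol with zero-point energy; the correction is -2.2 kcal/mol. 170 reactions of the class are counted: their median correction is -2.4 kcal/mol, and four of five run from -2.8 kcal/mol to -2.0 kcal/mol. A margin of 0.4 kcal/mol around the electronic barrier less 2.4 kcal/mol took in at least four in five of these reactions: keep it for a further reaction. Here: 35.1 kcal/mol less 2.4 kcal/mol leaves 32.7 kcal/mol, against 32.9 kcal/mol computed: 0.2 kcal/mol apart, inside the margin.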